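The bonds to be made and broken stand in `C[Si:2](C)(C)[N:7]1CC[C@H](C=O)[C:9]1=[O:3]>>C[Si:2](C)(C)[O:3][C:9]1=[N:7]CC[C@@H]1C=O`: Si2-O3 forms and Si2-N7 breaks. The step drawn here, read from left to right, is a 1,3-shift of a silyl group from nitrogen to oxygen. The molecule on the left is a five-membered lactam with a trimethylsilyl group on the ring nitrogen and a formyl group on the ring carbon next to the lactam carbonyl. In this molecule N7 has three neighbours: Si2, C9 and a ring methylene carbon. Si2 carries three methyl groups besides N7. O3 is the carbonyl oxygen, bonded to C9 alone, and the third neighbour of C9 is the ring carbon that holds the formyl group. The molecule on the right is a cyclic silyl imidate, a neutral isomer of the neutral lactam. In it, N7-C9 rises to a double bond, and N7 has two neighbours, C9 and the ring methylene carbon, with no silicon attached. C9-O3 drops to a single bond. O3 has two neighbours, C9 and Si2, and forms the link between the ring and the silyl group. The ring of this molecule holds one double bond, and that bond ends at N7 and C9.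
Only the level of the energy changes: the geometries are those of B3LYP-D3(BJ)/def2-SVP; all energies are electronic energies in the gas phase; reaction energies are differences between the reactant and the product, each at its lowest located minimum. From B3LYP-D3(BJ)/def2-SVP to ωB97M-V/def2-TZVP this step's reaction energy goes from 7.8 kcal/mol to 5.2 kcal/mol: the reaction energy shifts by -2.6 kcal/mol. Among the 198 steps counted for this class, the median shift is -1.7 kcal/mol, with eight of ten between -2.9 kcal/mol and -1.3 kcal/mol; this step, one of those counted, lies inside that span. Given a further step of the class, the class's rule gives its reaction energy at ωB97M-V/def2-TZVP as the one at B3LYP-D3(BJ)/def2-SVP less 1.7 kcal/mol; the margin is 1.2 kcal/mol, that span's farthest reach from its median; it is the shift's spread that the margin measures: how near either level comes to the true value is another matter. For this step the rule yields 7.8 kcal/mol less 1.7 kcal/mol, that is 6.1 kcal/mol, against 5.2 kcal/mol at ωB97M-V/def2-TZVP, 0.9 kcal/mol away, inside the margin.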